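`F[C:3]([CH:4]=[CH2:9])=[CH2:5].O=C1C=C(Br)C(=O)[CH:6]=[CH:2]1`

Student: How far does the barrier of this cycloaddition depend on the level at which it is quoted?

Tutor: Begin with the ring of six atoms in which the bonds change at the saddle point: C9, C4, C3 and C5 of the diene `[CH2:9]=[CH:4][C:3](=[CH2:5])F`, and C2 and C6 of the bromoquinone `O=C1[CH:2]=[CH:6]C(=O)C(Br)=C1`. C3 carries the fluorine. C6 and C2 are the two hydrogen-bearing carbons on the side of the quinone ring away from the bromine. Reading the drawn structures, C9-C6 forms and C5-C2 forms. C9-C4 drops to a single bond, and C3-C5 drops to a single bond as well. C6-C2 drops to a single bond too, while C4-C3 rises to a double bond. The product is `O=C1C=C(Br)C(=O)[C@@H:6]2[CH2:9][CH:4]=[C:3](F)[CH2:5][C@H:2]12`, two six-membered rings sharing the C6-C2 edge, and the approach that was located is the exo one.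

The saddle point and the minima on both sides were optimised at B3LYP-D3(BJ)/def2-SVP; every other level is a single point on those geometries. How high is the barrier at each level, and what does each give for the reaction energy?

A convention comes before any energy: what follows is electronic energy at B3LYP-D3(BJ)/def2-SVP in the gas phase wherever nothing else is named, with each barrier counted from the separated molecules. As for the barriers, on the geometries optimised at B3LYP-D3(BJ)/def2-SVP, the saddle point's and those of the minima on both sides, the barrier in electronic energy above the separated molecules in the gas phase comes to 10.6 kcal/mol at B3LYP-D3(BJ)/def2-SVP, 9.7 kcal/mol at B3LYP-D3(BJ)/6-31G(d), 13.5 kcal/mol at B3LYP-D3(BJ)/def2-TZVP, 13.3 kcal/mol at M06-2X/6-31G(d), 16.3 kcal/mol at M06-2X/def2-TZVP and 8.5 kcal/mol at PBE0-D3(BJ)/def2-SVP.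

Now the reaction energies, starting with the geometry's own level, where the calculation finds a -43.5 kcal/mol reaction energy in electronic energy between the separate, relaxed molecules of the two sides at B3LYP-D3(BJ)/def2-SVP in the gas phase. The next level yields a -42.6 kcal/mol reaction energy in electronic energy between the separate, relaxed molecules of the two sides at B3LYP-D3(BJ)/6-31G(d)//B3LYP-D3(BJ)/def2-SVP in the gas phase. The one after it yields a -35.5 kcal/mol reaction energy in electronic energy between the separate, relaxed molecules of the two sides at B3LYP-D3(BJ)/def2-TZVP//B3LYP-D3(BJ)/def2-SVP in the gas phase. The following pair of levels brings a -48.8 kcal/mol reaction energy in electronic energy between the separate, relaxed molecules of the two sides at M06-2X/6-31G(d)//B3LYP-D3(BJ)/def2-SVP in the gas phase and then a -42.6 kcal/mol reaction energy in electronic energy between the separate, relaxed molecules of the two sides at M06-2X/def2-TZVP//B3LYP-D3(BJ)/def2-SVP in the gas phase. The remaining level has a -54.4 kcal/mol reaction energy in electronic energy between the separate, relaxed molecules of the two sides at PBE0-D3(BJ)/def2-SVP//B3LYP-D3(BJ)/def2-SVP in the gas phase.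

Then the shifts of the barrier, in the same order. Set against B3LYP-D3(BJ)/def2-SVP, B3LYP-D3(BJ)/6-31G(d)//B3LYP-D3(BJ)/def2-SVP moves the barrier, counted from the separated molecules, by 0.8 kcal/mol, which counts as about the same, both in electronic energy in the gas phase. Set against B3LYP-D3(BJ)/def2-SVP, B3LYP-D3(BJ)/def2-TZVP//B3LYP-D3(BJ)/def2-SVP raises the barrier, counted from the separated molecules, by 3.0 kcal/mol, both in electronic energy in the gas phase. Set against B3LYP-D3(BJ)/def2-SVP, M06-2X/6-31G(d)//B3LYP-D3(BJ)/def2-SVP raises the barrier, counted from the separated molecules, by 2.7 kcal/mol, both in electronic energy in the gas phase. Set against B3LYP-D3(BJ)/def2-SVP, M06-2X/def2-TZVP//B3LYP-D3(BJ)/def2-SVP raises the barrier, counted from the separated molecules, by 5.7 kcal/mol, both in electronic energy in the gas phase. Set against B3LYP-D3(BJ)/def2-SVP, PBE0-D3(BJ)/def2-SVP//B3LYP-D3(BJ)/def2-SVP lowers the barrier, counted from the separated molecules, by 2.1 kcal/mol, both in electronic energy in the gas phase.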